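`C[N+:7]([B-:4](F)(F)[CH2:5][C:2](C#N)=[CH2:9])=[CH2:1]`

C9-C1 forms and C5-B4 breaks in `C[N+:7]([B-:4](F)(F)[CH2:5][C:2](C#N)=[CH2:9])=[CH2:1]>>C[N:7]([B:4](F)F)[CH2:1][CH2:9][C:2](C#N)=[CH2:5]`. The step drawn here, read from left to right, is a transfer of the allyl group from boron to the imine carbon within the adduct of an allylborane with an imine, over a ring of six, giving an aminoborane. In the reactant, B4 carries a formal negative charge and four bonds: to two fluorines, to the methylene carbon C5 and to N7. N7 carries a formal positive charge and holds a methyl group, B4 and the methylene end C1, which it binds through a double bond. C5 links B4 to C2. C2 bears the cyano group and is double-bonded to the methylene end C9. On the carbon side, C9-C2 drops to a single bond and C2-C5 rises to a double bond. C5 ends up as the methylene end of the product, and C9 as a methylene carbon between C1 and C2. N7-C1 drops to a single bond, leaving C1 as a methylene carbon between N7 and C9. The product has no formal charges: B4 has three bonds, to two fluorines and N7, and N7 has three single bonds, to its methyl group, B4 and C1. The structures are the gas-phase ones throughout, and a solvent model is laid on them in single-point calculations; as its zero a barrier has the reactant at its lowest located minimum; the barriers told here are electronic energies, all at B3LYP-D3(BJ)/def2-SVP. The barrier of this step is 10.4 kcal/mol in the gas phase, 10.0 kcal/mol in a conductor-like polarizable continuum model of acetonitrile; that makes a shift of -0.4 kcal/mol. Looking at all 81 counted steps of this class, this change of medium moves the barrier by +2.1 kcal/mol in the median; +0.9 kcal/mol to +3.2 kcal/mol covers eight of ten steps; this step belongs to those counted and lies below that span. When a further step of the class is taken up, the estimate of the barrier in the conductor-like model of acetonitrile is the value in the gas phase plus 2.1 kcal/mol; the margin on that is 1.2 kcal/mol, the span's greatest distance from the median; the margin speaks of the shift alone and leaves open whether the continuum model is right; with 1.2 kcal/mol of margin on 2.1 kcal/mol, eight cases of ten share the sign of the shift, while its size runs from +0.9 kcal/mol to +3.2 kcal/mol. This step's barrier by the rule is 10.4 kcal/mol plus 2.1 kcal/mol, which is 12.5 kcal/mol; in the conductor-like model of acetonitrile the calculation finds 10.0 kcal/mol, a distance of 2.5 kcal/mol, outside the margin; with nothing added the gap would be 0.4 kcal/mol: on this step the rule does worse than leaving the barrier as it is.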